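Each alkene carbon in `[N-:1]=[N+:8]=[O:6].CC(C)N1C(=O)[CH:4]=[CH:3]C1=O>>CC(C)N1C(=O)[C@@H:4]2[O:6][N:8]=[N:1][C@@H:3]2C1=O` bears one hydrogen and is bonded to a ring carbonyl carbon, and nothing else sits at C3 or C4.

The step drawn here, read from left to right, is a 1,3-dipolar cycloaddition of nitrous oxide to an alkene.

What is the alkene partner? It is a cyclic imide: a five-membered ring of one nitrogen, two carbonyl carbons and the two alkene carbons. The ring nitrogen carries an isopropyl group and stands between the two carbonyl carbons. C4 and C3 are joined by the ring's double bond, and the labels alone tell them apart in the drawing.

What is the other partner? Nitrous oxide is a chain of three atoms, N1, N8 and O6, with N8 in the middle. As drawn, N8 carries a formal positive charge, N1 a formal negative charge and O6 none, and N8 is double-bonded to each end of the chain.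

Which bonds change? Two bonds form, each from one end of the chain to one alkene carbon: O6-C4 and N1-C3. O6-N8 drops to a single bond. C4-C3 also drops to a single bond.

What shape do the reacting atoms take at the saddle point? There they form a ring of five atoms.

What is new in the product? A new five-membered ring, closed through O6 and N1, shares C4-C3 with the imide ring. C4 now bears O6 and C3 now bears N1, each keeping its hydrogen and its carbonyl neighbour, and the formal charges are gone.

Barriers from the separated molecules, in electronic energy, in the gas phase, on geometries optimised at B3LYP-D3(BJ)/def2-SVP. From B3LYP-D3(BJ)/def2-SVP to ωB97M-V/def2-TZVP this step's barrier goes from 24.3 kcal/mol to 29.1 kcal/mol: by +4.8 kcal/mol. Of its class 75 steps are computed alike: for them that move has a median of +4.9 kcal/mol, and eight of ten lie between +3.8 kcal/mol and +5.8 kcal/mol: this step lies inside that span. In eight of ten or more of these steps the class's median, added to the barrier at B3LYP-D3(BJ)/def2-SVP, gave the barrier at ωB97M-V/def2-TZVP to within 1.1 kcal/mol: on a next step of the class computed alike allow for that much. For this step the sum is 29.2 kcal/mol and the barrier at ωB97M-V/def2-TZVP 29.1 kcal/mol: 0.1 kcal/mol apart, within the allowance.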